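`CCC(=O)[C:4]1=[CH:6][C@@H:3]2CC[C@H:9]1[C:5]2=[O:7]`

A propanoyl group stands on C4, one end of the ring double bond C6-C4, and a ketone carbonyl carbon, C5, is bonded to C3 and C9, in the step `CCC(=O)[C:4]1=[CH:6][C@@H:3]2CC[C@H:9]1[C:5]2=[O:7]>>CCC(=O)[C:4]1=[CH:9]CC[CH:3]=[CH:6]1.[C-:5]#[O+:7]`. As drawn, from left to right, this step is a cheletropic loss of carbon monoxide from a cyclic ketone to a diene. The reactant is a bridged bicycle with C3 and C9 as its bridgehead carbons, each carrying one hydrogen. Three bridges join these two atoms: the single carbon C5 with its oxygen O7, the alkene pair C6 and C4, and a chain of two methylene groups. Leaving out the one-atom bridge, the skeleton is a six-membered ring of C3, C6, C4, C9 and the two methylene carbons. C5 bears no hydrogen; its three neighbours are O7, C3 and C9. C6 bears one hydrogen and is bonded to C3. C4 bears no hydrogen; its neighbours are C6, C9 and the carbonyl carbon of the propanoyl group. C9 therefore stands next to the substituted alkene carbon, and C3 next to the unsubstituted one. Two bonds break, C3-C5 and C9-C5, and these are the two links between the one-atom bridge and the rest of the bicycle. C5-O7 rises to a triple bond, and C5 and O7 leave as carbon monoxide. Within the six-membered ring, C3-C6 rises to a double bond, C4-C9 rises to a double bond and C6-C4 drops to a single bond, leaving a ring diene in which C3, C6 and C9 each bear one hydrogen and C4 bears the propanoyl group. Geometries from B3LYP-D3(BJ)/def2-SVP; on them electronic energies in the gas phase, barriers from the reactant at its lowest located minimum. Between B3LYP-D3(BJ)/def2-SVP and B3LYP-D3(BJ)/def2-TZVP this step's barrier moves by -2.7 kcal/mol: from 32.8 kcal/mol to 30.1 kcal/mol. Among the 378 steps of its class computed alike the median move is -3.5 kcal/mol; between -4.0 kcal/mol and -2.7 kcal/mol lie eight of ten: this step lies at the upper edge of that span. The barrier at B3LYP-D3(BJ)/def2-SVP with the class's median added came within 0.8 kcal/mol of the barrier at B3LYP-D3(BJ)/def2-TZVP in eight of ten or more of these steps: allow for as much on a next step of the class. For this step too the sum came within the allowance: 29.3 kcal/mol, 0.8 kcal/mol from its barrier at B3LYP-D3(BJ)/def2-TZVP.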